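Exam question: for the step `NC(=O)[C@@H]1C[C@@H:9]2[CH:5]=[N:7][C@H:3]1[N:4]=[N:1]2>>NC(=O)[C@@H]1C[CH:9]=[CH:5][N:7]=[CH:3]1.[N:1]#[N:4]`, what is the barrier, and how does the number change with the kind of energy quoted?

C9-N1 breaks, N4-C3 breaks, and the drawing calls for no new bond between separate atoms. C3 and C9 are the two bridgeheads of the reactant, and three two-atom bridges join them: N4 with N1, N7 with C5, and a carbon pair that carries the amide group. As the two bonds go, N1-N4 rises to a triple bond and leaves as dinitrogen, `N#N`. C9-C5 rises to a double bond, C3-N7 rises to a double bond, and N7-C5 drops to a single bond. The other product, `NC(=O)[C@H]1C=NC=CC1`, is a six-membered ring that keeps the amide group.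

As drawn, from left to right, this step is a retro-Diels-Alder loss of dinitrogen from the bridged adduct of an azine and an alkene or allene.

How high is the saddle point on the way to these products? Which number stands for it once zero-point energy, enthalpy and free energy take the place of electronic energy, and what does the standard state do to it?

Unless something else is named, barriers are counted from the reactant at its lowest located minimum and given in electronic energy, in the gas phase, at ωB97M-V/def2-TZVP//B3LYP-D3(BJ)/def2-SVP. The step faces a barrier that comes to 11.8 kcal/mol above the reactant at its lowest located minimum, in electronic energy at ωB97M-V/def2-TZVP//B3LYP-D3(BJ)/def2-SVP in the gas phase.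

Zero-point energy is the vibrational energy that a molecule keeps even in its lowest vibrational level. With that term in, the calculation arrives at a barrier that comes to 9.5 kcal/mol above the reactant at its lowest located minimum, in electronic energy with zero-point energy at ωB97M-V/def2-TZVP//B3LYP-D3(BJ)/def2-SVP in the gas phase. Beside that figure, the barrier, counted from the reactant at its lowest located minimum, falls by 2.3 kcal/mol when electronic energy with zero-point energy takes the place of electronic energy at B3LYP-D3(BJ)/def2-SVP in the gas phase.

Enthalpy is the next kind of energy, and the step then shows a barrier that comes to 9.9 kcal/mol above the reactant at its lowest located minimum, in enthalpy at ωB97M-V/def2-TZVP//B3LYP-D3(BJ)/def2-SVP in the gas phase. In the same comparison, the barrier, counted from the reactant at its lowest located minimum, falls by 1.9 kcal/mol when enthalpy takes the place of electronic energy at B3LYP-D3(BJ)/def2-SVP in the gas phase.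

Free energy comes next, and the step has a barrier that comes to 9.1 kcal/mol above the reactant at its lowest located minimum, in free energy (harmonic, 1 atm) at ωB97M-V/def2-TZVP//B3LYP-D3(BJ)/def2-SVP in the gas phase. Here too, the barrier, counted from the reactant at its lowest located minimum, falls by 2.7 kcal/mol when free energy (harmonic, 1 atm) takes the place of electronic energy at B3LYP-D3(BJ)/def2-SVP in the gas phase.

The treatment of the low modes comes next, and the step shows a barrier that comes to 9.1 kcal/mol above the reactant at its lowest located minimum, in free energy (low modes after Grimme, 1 atm) at ωB97M-V/def2-TZVP//B3LYP-D3(BJ)/def2-SVP in the gas phase. With the standard state moved as well, the calculation reports a barrier that comes to 9.1 kcal/mol above the reactant at its lowest located minimum, in free energy (low modes after Grimme, 1 M) at ωB97M-V/def2-TZVP//B3LYP-D3(BJ)/def2-SVP in the gas phase.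

Where does the step lead? The step has a reaction energy of -32.8 kcal/mol between the minima at the two ends of the path, in electronic energy at B3LYP-D3(BJ)/def2-SVP in the gas phase. It also has a reaction energy of -35.1 kcal/mol between the minima at the two ends of the path, in electronic energy at ωB97M-V/def2-TZVP//B3LYP-D3(BJ)/def2-SVP in the gas phase.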